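I begin with the drawing. One partner is the diene `CS(=O)(=O)[C:4]([CH:7]=[CH2:5])=[CH2:8]`. A methylsulfonyl group sits on C4, the inner diene carbon. C4 is bonded directly to C8, and C7 stands between C4 and C5. The two diene ends, C5 and C8, are methylene carbons. The other partner is the aldehyde `Clc1ccccc1[CH:6]=[O:1]`, with C6 as the carbonyl carbon and O1 as its oxygen. I write the whole change down: `CS(=O)(=O)[C:4]([CH:7]=[CH2:5])=[CH2:8].Clc1ccccc1[CH:6]=[O:1]>>CS(=O)(=O)[C:4]1=[CH:7][CH2:5][O:1][C@@H:6](c2ccccc2Cl)[CH2:8]1`. C8-C6 forms. C5-O1 forms. C4-C7 rises to a double bond. C8-C4, C7-C5 and C6-O1 each drop to a single bond. The new ring holds C4, C7, C5, O1, C6 and C8, six atoms in all.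

Now the one change. The second member uses the aldehyde `Fc1cccc([CH:6]=[O:1])c1`. The group on C6 is what varies: 2-chlorophenyl in one member, 3-fluorophenyl in the other. C6 gains a bond, so the change sits on a reacting atom. The chlorine is ortho to the ring carbon that carries C6, and the fluorine is meta to it.

From these structures the forecaster reasoned that the meta fluorine would withdraw by induction and make C6 somewhat more electrophilic. It expected that fluorine to be too remote to get in the way. The forecaster thought the ortho chlorine would withdraw as well, perhaps more strongly from close by. It expected the chlorine also to interfere beside the reacting centre. The forecaster concluded that the two barriers would lie close together, with the 2-chlorophenyl member marginally above the other.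

The setting, unless another is named: electronic energy, ωB97M-V/def2-TZVP//B3LYP-D3(BJ)/def2-SVP, the gas phase, with a barrier measured from the separated molecules. On the order of the two barriers: the blind forecast that the two barriers would come out about the same does not hold: the barrier in electronic energy above the separated molecules at ωB97M-V/def2-TZVP//B3LYP-D3(BJ)/def2-SVP in the gas phase for the 3-fluorophenyl member, 25.6 kcal/mol, is higher than that for the 2-chlorophenyl member, 23.9 kcal/mol. The blind forecast of 0.6 kcal/mol for the gap between the two barriers in electronic energy above the separated molecules at ωB97M-V/def2-TZVP//B3LYP-D3(BJ)/def2-SVP in the gas phase came out 1.1 kcal/mol too small. I note the difference from one member to the other: the barrier in electronic energy above the separated molecules at ωB97M-V/def2-TZVP//B3LYP-D3(BJ)/def2-SVP in the gas phase of the 3-fluorophenyl member lies 1.7 kcal/mol above that of the 2-chlorophenyl member.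

Now I look at each transition state. By bond order is meant the Wiberg bond order in the IAO basis, at B3LYP-D3(BJ)/def2-SVP. In the calculation the reacting atoms form a ring of six atoms at each saddle point, exo in both members. The aryl group hangs on C6. The bond I ask about is C8-C6, and then C5-O1. I take the 2-chlorophenyl structure: C5-O1 and C8-C6 are about equally far along at the transition state of the 2-chlorophenyl member. I turn to the second structure: at the transition state of the 3-fluorophenyl member, C5-O1 and C8-C6 are about equally far along. Set beside each other, the two members are about the same in the C8-C6 distance, the C5-O1 distance, the share of its change in bond order that C8-C6 has made and the share of its change in bond order that C5-O1 has made, all at the transition state. On the place along the path, the transition state is central in both members.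

Now the end of the step: the product `CS(=O)(=O)C1=CCO[C@@H](c2ccccc2Cl)C1` and its counterpart `CS(=O)(=O)C1=CCO[C@H](c2cccc(F)c2)C1`. Here the reaction energy in electronic energy between the separate, relaxed molecules of the two sides at ωB97M-V/def2-TZVP//B3LYP-D3(BJ)/def2-SVP in the gas phase for the 3-fluorophenyl member, -28.8 kcal/mol, is higher than that for the 2-chlorophenyl member, -30.3 kcal/mol. One closing check on the same pair of barriers: the barrier in electronic energy above the separated molecules at B3LYP-D3(BJ)/def2-SVP in the gas phase for the 3-fluorophenyl member, 20.3 kcal/mol, is higher than that for the 2-chlorophenyl member, 18.0 kcal/mol.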